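The reacting atoms stand in a row of a substituted carbon, a carbonyl carbon and an azide chain: `C[Si](C)(C)C[C@H:6](C)[C:3](=O)[N:5]=[N+:1]=[N-:4]>>C[Si](C)(C)C[C@H:6](C)[N:5]=[C:3]=O.[N:1]#[N:4]`.

The step drawn here, read from left to right, is a Curtius rearrangement.

What is the molecule on the left? It is an acyl azide, `C[C@@H:6](C[Si](C)(C)C)[C:3](=O)[N:5]=[N+:1]=[N-:4]`. C3 is bonded to the carbonyl oxygen, to C6 and to N5. N5 begins the chain of N5, N1 and N4, with a positive formal charge on N1 and a negative one on N4.

What sits at C6? This carbon is a stereocentre. It bears a hydrogen, a methyl group and a methylene group that links it to the trimethylsilyl group.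

What stands on the right? There are two molecules: the isocyanate `C[C@@H](C[Si](C)(C)C)N=C=O` and dinitrogen `[N:1]#[N:4]`, which is made up of N1 and N4. Neither carries a formal charge.

Which bonds are new, and which are gone? C6-N5 is the new bond. C6-C3 breaks, and N5-N1 breaks. C3-N5 rises to a double bond, leaving C3 with two double bonds, one to N5 and one to the oxygen. N1-N4 is drawn double on the left and triple on the right.

Electronic energies in the gas phase are used throughout; the geometries come from B3LYP-D3(BJ)/def2-SVP and stay the same at both levels; reaction energies are differences between the separate, relaxed molecules of the two sides.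

For this step the calculation gives a reaction energy of -44.5 kcal/mol at B3LYP-D3(BJ)/def2-SVP and of -49.7 kcal/mol at B3LYP-D3(BJ)/def2-TZVP, a shift of -5.2 kcal/mol.

In this class, with 224 steps counted, the shift has its median at -4.8 kcal/mol; -5.4 kcal/mol to -4.5 kcal/mol holds eight of ten; this step is among those counted and lies inside that span.

For a further step of this class, the reaction energy at B3LYP-D3(BJ)/def2-TZVP is estimated as the one at B3LYP-D3(BJ)/def2-SVP less 4.8 kcal/mol, usually to within 0.6 kcal/mol, that span's farthest reach from its median; it is the shift's spread that the margin measures: how near either level comes to the true value is another matter.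

Worked on this step, -44.5 kcal/mol less 4.8 kcal/mol makes -49.3 kcal/mol, where B3LYP-D3(BJ)/def2-TZVP gives -49.7 kcal/mol; the two values lie 0.4 kcal/mol apart, inside the margin.

How often such an estimate holds was counted on some computed cases of the class; for further cases it may hold less often.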